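Start with the groups on the reacting atoms, as drawn in `[H]/N=[C:7](\C)[N:3](N)/[CH:4]=[N:2]/C>>[H]/N=[C:7](\C)[N:2](C)/[CH:4]=[N:3]/N`. The class of this step gathers steps that start from one molecule, drawn from a public data set and recomputed at one level, in each of which, as here, a carbon-nitrogen bond forms, a carbon-nitrogen bond breaks, a carbon-nitrogen single bond becomes a double bond and a carbon-nitrogen double bond becomes a single bond. Membership goes by the changing bonds and by which of them share an atom, not by what else the molecule bears; the largest member has 9 non-hydrogen atoms.

The reactant is an open chain. Its branch point is N3, a nitrogen with three neighbours: C7, C4 and an amino group, joined to N3 by a nitrogen-nitrogen single bond. C7 bears a methyl group and a double bond to a nitrogen that carries one hydrogen, and it has no hydrogen of its own. This whole unit is bonded to the rest of the molecule through C7 alone. C4 bears a single hydrogen and is double-bonded to N2. N2 has two neighbours, C4 and a methyl group. C7 and N2 stand at the two ends of the chain C7, N3, C4, N2, three bonds apart, with no bond between them in the reactant.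

In the step, the new bond C7-N2 forms and the N3-C7 bond breaks. N3-C4 rises to a double bond, and C4-N2 drops to a single bond. Each of these four bonds shares an atom with two of the others. At the saddle point C7, N3, C4 and N2 form a ring of four atoms. In the product, N2 is the nitrogen with three neighbours: C7, C4 and its methyl group. N3 now has two neighbours, C4 and the amino group.

In this class one molecule passes through the saddle point; its barriers here are measured from the minimum at the reactant end of the path, at B3LYP-D3(BJ)/def2-SVP, on that level's own geometries and harmonic frequencies, the gas ideal at 1 atm, 298.15 K. To the electronic barrier are added the changes in zero-point energy and thermal enthalpy and the entropy term, which is minus the temperature times the change in entropy. In free energy the barrier of this step reads 51.4 kcal/mol, in electronic energy 53.0 kcal/mol: they differ by the correction, -1.6 kcal/mol. Among 76 steps of this class the correction runs from -3.2 kcal/mol to -0.7 kcal/mol in four cases of five, with -1.8 kcal/mol as its median; the step told here lies inside that range. For a further step of the class: its electronic barrier less 1.8 kcal/mol, margin 1.4 kcal/mol: enough in at least four of five counted steps. The rule's answer for this step is 51.2 kcal/mol, the calculated barrier 51.4 kcal/mol; they part by 0.2 kcal/mol: inside the margin.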